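In `COC(=O)[C:3]1=[CH:2][CH:7]=[CH:8]C1.FC(F)[CH:5]=[O:6]>>COC(=O)[C@@:3]12C[C@@H:8]([CH:7]=[CH:2]1)[O:6][C@@H:5]2C(F)F` I have to make two bonds, C3-C5 and C8-O6. I start with the atoms. C3 carries the ester group and is drawn double to C2. C7 is drawn double to C8. In `COC(=O)[C:3]1=[CH:2][CH:7]=[CH:8]C1` a methylene carbon joins C3 and C8, and that closes a ring of five atoms. In `[O:6]=[CH:5]C(F)F`, C5 carries the difluoromethyl group and is drawn double to O6. Now I read the product, `COC(=O)[C@:3]12[CH:2]=[CH:7][C@H:8](C1)[O:6][C@@H:5]2C(F)F`. C3 and C8 are still joined through the methylene carbon, and now they are also joined through C5 and O6. C3-C2 drops to a single bond. C7-C8 drops to a single bond. C5-O6 drops to a single bond. C2-C7 rises to a double bond. As drawn, from left to right, this step is a hetero-Diels-Alder reaction of a diene with a heterodienophile.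

One saddle point joins these two sides. There the reacting atoms form a ring of six atoms, the shape is exo, and the non-reacting carbonyl group on C3 is s-trans. The saddle point and the minima on both sides were optimised at B3LYP-D3(BJ)/def2-SVP, in the gas phase. Every other level here is a single point on those geometries.

Three questions are open. How high does the saddle point stand above the separated molecules? Where does the product lie against the reactants? How far do both numbers differ from level to level?

What follows is electronic energy at B3LYP-D3(BJ)/def2-SVP in the gas phase, with each barrier counted from the separated molecules, wherever nothing else is named. I begin at the level of the geometry. The calculation gives an 11.8 kcal/mol barrier above the separated molecules, in electronic energy at B3LYP-D3(BJ)/def2-SVP in the gas phase. For the two sides I find a -12.5 kcal/mol reaction energy between the separate, relaxed molecules of the two sides, in electronic energy at B3LYP-D3(BJ)/def2-SVP in the gas phase. That is my reference, and I count each shift against it.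

What does the next level give on these structures? On those geometries I get a 19.6 kcal/mol barrier above the separated molecules, in electronic energy at B3LYP/6-31G(d)//B3LYP-D3(BJ)/def2-SVP in the gas phase. For the two sides it has a -4.4 kcal/mol reaction energy between the separate, relaxed molecules of the two sides, in electronic energy at B3LYP/6-31G(d)//B3LYP-D3(BJ)/def2-SVP in the gas phase. From B3LYP-D3(BJ)/def2-SVP to B3LYP/6-31G(d)//B3LYP-D3(BJ)/def2-SVP the barrier, counted from the separated molecules, rises by 7.8 kcal/mol; both barriers are in electronic energy in the gas phase.

Three levels remain, and I take them one basis set at a time. The saddle point comes out with an 11.4 kcal/mol barrier above the separated molecules, in electronic energy at M06-2X/6-31G(d)//B3LYP-D3(BJ)/def2-SVP in the gas phase. The two sides stand at a -20.3 kcal/mol reaction energy between the separate, relaxed molecules of the two sides, in electronic energy at M06-2X/6-31G(d)//B3LYP-D3(BJ)/def2-SVP in the gas phase. From B3LYP-D3(BJ)/def2-SVP to M06-2X/6-31G(d)//B3LYP-D3(BJ)/def2-SVP the barrier, counted from the separated molecules, moves by 0.4 kcal/mol: the two values count as about the same; both barriers are in electronic energy in the gas phase.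

I go on to the second of the three. Here I get a 14.3 kcal/mol barrier above the separated molecules, in electronic energy at M06-2X/6-311+G(d,p)//B3LYP-D3(BJ)/def2-SVP in the gas phase. Its figure for the two sides is a -14.9 kcal/mol reaction energy between the separate, relaxed molecules of the two sides, in electronic energy at M06-2X/6-311+G(d,p)//B3LYP-D3(BJ)/def2-SVP in the gas phase. From B3LYP-D3(BJ)/def2-SVP to M06-2X/6-311+G(d,p)//B3LYP-D3(BJ)/def2-SVP the barrier, counted from the separated molecules, rises by 2.5 kcal/mol; both barriers are in electronic energy in the gas phase.

Last comes the third. The saddle point now carries a 16.2 kcal/mol barrier above the separated molecules, in electronic energy at M06-2X/def2-TZVP//B3LYP-D3(BJ)/def2-SVP in the gas phase. For the two sides I read a -12.9 kcal/mol reaction energy between the separate, relaxed molecules of the two sides, in electronic energy at M06-2X/def2-TZVP//B3LYP-D3(BJ)/def2-SVP in the gas phase. From B3LYP-D3(BJ)/def2-SVP to M06-2X/def2-TZVP//B3LYP-D3(BJ)/def2-SVP the barrier, counted from the separated molecules, rises by 4.4 kcal/mol; both barriers are in electronic energy in the gas phase.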